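`CC(=O)[N-:7][N+:2](C)=[CH2:4].C1CC1[CH:8]=[CH2:9]`

What has to be made, what has to be broken, and can you find C4-C9, N7-C8, C4-N2 and C9-C8 in the reaction as drawn? Here it is, from left to right: `CC(=O)[N-:7][N+:2](C)=[CH2:4].C1CC1[CH:8]=[CH2:9]>>CC(=O)[N:7]1[N:2](C)[CH2:4][CH2:9][C@@H:8]1C1CC1`. As drawn, from left to right, this step is a 1,3-dipolar cycloaddition of an azomethine imine to an alkene.

Take the left-hand molecule. You have two nitrogens bonded to each other. N7 carries the formal negative charge and an acetyl group. N2 carries the formal positive charge and a methyl group, and it is double-bonded to C4, a methylene end. What about the partner? It has a carbon-carbon double bond between C9, a methylene end, and C8, which carries one hydrogen and a cyclopropyl group.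

Which bonds form? There are two. C4-C9 forms, joining the methylene end of the left-hand molecule to the methylene end of the alkene. N7-C8 forms, joining the negatively charged nitrogen to the alkene carbon that bears the cyclopropyl group. And what breaks outright? Nothing does, as drawn: no atom leaves either molecule. Instead, C4-N2 drops to a single bond, and C9-C8 drops to a single bond.

What is new in the product? It holds a five-membered ring of two nitrogens and three carbons, and neither nitrogen bears a formal charge. C4 and C9 are now ring methylene groups, and C8 is a stereocentre that bears the cyclopropyl group, its three-membered ring intact.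

Gas phase, electronic energies, barriers from the separated molecules; the geometries come from B3LYP-D3(BJ)/def2-SVP. From B3LYP-D3(BJ)/def2-SVP to B3LYP-D3(BJ)/def2-TZVP this step's barrier goes from 4.7 kcal/mol to 8.5 kcal/mol: by +3.8 kcal/mol. That move has a median of +4.2 kcal/mol in its class (95 steps computed alike) and runs from +3.5 kcal/mol to +5.0 kcal/mol in eight of ten: this step lies inside that span. A next step of this class computed alike: its barrier at B3LYP-D3(BJ)/def2-SVP plus the class's median, give or take 0.8 kcal/mol, is what to expect at B3LYP-D3(BJ)/def2-TZVP: it held in eight of ten or more of these steps. On this step itself 4.7 kcal/mol with the median added gives 8.9 kcal/mol, 0.4 kcal/mol from the 8.5 kcal/mol at B3LYP-D3(BJ)/def2-TZVP: within that allowance.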